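Question: for the ring closure between `CC(=O)[N-:7][N+:4](C)=[CH2:1]` and `Cl[C:6]#[CH:8]`, follow the path from the reactant end to the product end and say where the transition state lies, what the barrier is, and in what order the bonds change.

At the reactant end the two partners are separate molecules and every bond is as drawn. The three-atom unit of `[CH2:1]=[N+:4](C)[N-:7]C(C)=O` runs from the methylene carbon C1 through the positively charged nitrogen N4, which carries a methyl group, to the negatively charged nitrogen N7, which carries the acetyl group. C1 and N4 are drawn with a double bond. The other partner, `[CH:8]#[C:6]Cl`, has a triple bond between C6, the carbon that bears chlorine, and C8, the carbon that bears hydrogen.

The product `CC(=O)[N:7]1[N:4](C)[CH2:1][CH:8]=[C:6]1Cl` tells which bonds must change. C1-C8 forms and N7-C6 forms, so a ring closes through C1, N4, N7, C6 and C8, a ring of five atoms as drawn. C1-N4 drops to a single bond. In the alkyne partner, C8-C6 is drawn as a double bond in the product, and the formal charges on the two nitrogens are gone. The chlorine ends up on the ring carbon next to the acylated nitrogen.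

Three things are open. Where on the path does the energy reach its top, and how high is that top? How long are the two new contacts at the points where one looks? Do the two new bonds change as a pair, or one and then the other?

Two conventions are needed for what comes now. For the energies, the level is B3LYP-D3(BJ)/def2-SVP in the gas phase and the energies are given in electronic energy, unless something else is named; a barrier is counted from the complex of the two partners. For the extent of bonding, the bond orders are of Wiberg's kind, in the IAO basis.

The place to look on the climb is the pair of gaps between the ends of the three-atom unit and the two alkyne carbons. 25% into the stretch of the path in which the bonds change, the electronic energy at B3LYP-D3(BJ)/def2-SVP in the gas phase stands at 8.4 kcal/mol above the complex of the two partners; C1-C8 is 2.34 Å long (bond order 0.22), N7-C6 is 2.45 Å long (0.17).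

How high is the top of the profile itself? The computed path passes over a barrier of 8.6 kcal/mol in electronic energy above the complex of the two partners at B3LYP-D3(BJ)/def2-SVP in the gas phase. On the same geometries, the second method yields a barrier of 12.1 kcal/mol in electronic energy above the complex of the two partners at ωB97M-V/def2-TZVP//B3LYP-D3(BJ)/def2-SVP in the gas phase. As for its place, the transition state lies at 29% of the stretch of the path in which the bonds change.

Beyond the top, the thing to watch is again the same two contacts, the carbon-carbon one at the methylene end and the nitrogen-carbon one at the chlorinated end, and with them the energy relative to the starting complex. 73% into the stretch of the path in which the bonds change, the electronic energy at B3LYP-D3(BJ)/def2-SVP in the gas phase stands at 24.1 kcal/mol below the complex of the two partners; C1-C8 is 1.62 Å long (bond order 0.91), N7-C6 is 1.94 Å long (0.67).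

There remains the question of sequence, which concerns the whole stretch and is settled by the course of the bond orders. In the calculation, along the path C1-C8 changes before N7-C6.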